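The forecaster could see the two structures, the list of bonds that change and the level of theory, and it could see no number from the calculation. Partner A is `[CH2:7]=[CH:8][CH2:1][B:9]1OCCO1`, which bears C1, C7, C8 and B9, and partner B is `C=C[CH:5]=[O:4]`, which bears O4 and C5. Partner A carries an allyl group on boron, and that boron sits in a five-membered ring with two oxygens and two carbons. In partner B, C5 bears O4 through a double bond and also carries a vinyl group. Two bonds form, C7-C5 and B9-O4, and one breaks, C1-B9. C7-C8 drops to a single bond, and C8-C1 rises to a double bond. O4-C5 drops to a single bond as well. The reacting atoms make a ring of six atoms at the transition state, and its shape here is a boat. In the product, boron sits on O4 with its five-membered ring intact, and C5 has picked up the allyl chain through C7.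

The forecaster pictured the six atoms moving at once. It thought the lone pair on O4 would reach for the empty orbital on boron and activate the carbonyl. It expected C7 to attack C5 in the same motion. The forecaster reasoned that the two ring oxygens would blunt the acidity of boron and that this should push the barrier up. It also reasoned that the vinyl group would make the aldehyde a weaker acceptor, which should add a little more. The forecaster judged that the boat would cost extra energy, in the mistaken belief that C1 and O4 would eclipse across the ring, when in fact both are neighbours of B9 in that ring and cannot eclipse each other. From these considerations it guessed a figure for the barrier.

The forecaster expected C7-C5 to be clearly partial, and it thought a looser boat would stretch this bond a little further. The forecaster reasoned that cleavage of C1-B9 would lag behind the coordination of oxygen to boron, and that this bond would stay only partly loosened. The forecaster concluded from that balance that the transition state should be central, neither early nor late.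

Start with the height of the climb. Energies are given in electronic energy at ωB97M-V/def2-TZVP//B3LYP-D3(BJ)/def2-SVP in the gas phase, unless something else is named, and a barrier is counted from the separated molecules. Bending both molecules out of their relaxed shapes has a price, and the electronic distortion energy of partner A at B3LYP-D3(BJ)/def2-SVP in the gas phase, 51.1 kcal/mol, is larger than that of partner B, 11.3 kcal/mol. Once the attraction between the bent partners is counted, the 51.1 kcal/mol of electronic energy to distort partner A, the 11.3 kcal/mol of electronic energy to distort partner B and the electronic interaction energy of -55.0 kcal/mol between them add up to the barrier of 7.4 kcal/mol in electronic energy above the separated molecules at B3LYP-D3(BJ)/def2-SVP in the gas phase. The calculation then puts the climb at a barrier of 15.0 kcal/mol in electronic energy above the separated molecules at ωB97M-V/def2-TZVP//B3LYP-D3(BJ)/def2-SVP in the gas phase. The blind forecast of 24.0 kcal/mol for the barrier in electronic energy above the separated molecules at ωB97M-V/def2-TZVP//B3LYP-D3(BJ)/def2-SVP in the gas phase came out 9.0 kcal/mol too high. For the whole step, the two sides differ by a -39.2 kcal/mol reaction energy in electronic energy between the separate, relaxed molecules of the two sides at ωB97M-V/def2-TZVP//B3LYP-D3(BJ)/def2-SVP in the gas phase. For the orbitals of the separate molecules, the gap from the HOMO of partner B to the LUMO of partner A at B3LYP-D3(BJ)/def2-SVP, 7.7 eV, is larger than the gap from the HOMO of partner A to the LUMO of partner B at B3LYP-D3(BJ)/def2-SVP, 4.8 eV.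

Now to the geometry. The saddle point carries a single imaginary frequency of 331i cm-1, and the path has a single stage. In the motion across that saddle point, C7-C5 makes up 70% of the stretching of the three forming and breaking bonds in the imaginary mode, and C1-B9 makes up 24% of the stretching of the three forming and breaking bonds in the imaginary mode. B9-O4 makes up 6% of the stretching of the three forming and breaking bonds in the imaginary mode.

In the optimised structure the new carbon-carbon contact appears as C7-C5 at 2.25 Å at the transition state. The forecast of 2.27 Å for C7-C5 came out 0.02 Å too long, which counts as a hit. For comparison, the finished bond stands as C7-C5 at 1.54 Å at the product end of the path. The carbon-boron bond starts as C1-B9 at 1.58 Å at the reactant end of the path and reaches C1-B9 at 1.82 Å at the transition state. The forecast of 1.72 Å for C1-B9 came out 0.10 Å too short, which counts as a hit. The boron-oxygen bond shows B9-O4 at 1.50 Å, and the finished bond shows B9-O4 at 1.35 Å at the product end of the path.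

Lengths alone leave open how far each bond has come, so bond orders are the next thing to read. The bond orders are of Wiberg's kind, in the IAO basis, at B3LYP-D3(BJ)/def2-SVP. On those terms the structure has C7-C5 with a bond order of 0.33 at the transition state, B9-O4 with a bond order of 0.78 and C1-B9 with a bond order of 0.59. Counted as progress, C7-C5 stands at 34% of its change in bond order, and C1-B9 stands at 38% of its change in bond order. B9-O4 stands at 67% of its change in bond order. B9-O4 is further along than C7-C5 at the transition state. The three forming and breaking bonds have made 47% of their change in bond order on average at the transition state, and the blind forecast that the transition state would be central holds: this is a central transition state.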